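The groups at the reacting atoms can be read straight off the drawn reaction: `COc1cccc([C:4](=[O:8])[CH:5]=[C:9]=[O:2])c1.CO[C:6]#[CH:3]>>COc1cccc(-[c:4]2[o:8][c:6](OC)[cH:3][c:9](=[O:2])[cH:5]2)c1`. As drawn, from left to right, this step is a [4+2] cycloaddition of an alpha-oxoketene with an alkyne to a 4H-pyran-4-one.

Take the alpha-oxoketene `COc1cccc([C:4](=[O:8])[CH:5]=[C:9]=[O:2])c1` atom by atom. C4 is a ketone carbon: it holds O8 by a double bond and carries a benzene ring directly, and that ring bears a methoxy group meta to C4. C5 carries one hydrogen and stands between the ketone carbon C4 and the ketene carbon C9. C9 carries no hydrogen; it is doubly bonded on both sides, to C5 and to O2. The four atoms O8, C4, C5 and C9 form the unbranched stretch that this molecule contributes to the new ring, and O2 stands outside that stretch, attached to C9.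

The alkyne `[CH:3]#[C:6]OC` has two different ends. C6 carries a methoxy group through its oxygen, and C3 carries a hydrogen, which makes it the terminal carbon of the triple bond.

The drawn product `COc1cccc(-[c:4]2[cH:5][c:9](=[O:2])[cH:3][c:6](OC)[o:8]2)c1` pairs these ends in one particular way. The ketone oxygen O8 meets the methoxy-bearing carbon C6, and the ketene carbon C9 meets the terminal carbon C3. Two bonds form, O8-C6 and C9-C3, and no bond breaks. The ring that closes has six members: O8, C4, C5, C9, C3 and C6.

The bonds already present are redrawn to suit. O8-C4 drops to a single bond. C5-C9 drops to a single bond. C4-C5 rises to a double bond. C6-C3 goes from a triple bond to a double bond.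

In the product, the ring oxygen O8 has a substituted carbon on each side: C4 with the methoxy-bearing benzene ring, and C6 with its methoxy group. Across the ring from O8 stands C9, which holds O2 as a carbonyl oxygen. C3 and C5 flank C9, and each keeps its one hydrogen.

Energies are electronic, at B3LYP-D3(BJ)/def2-SVP in the gas phase, counted from the complex of the two partners; how far a bond has come means the share made of its change in Wiberg bond order between the path's two ends. 9.9 kcal/mol up to the saddle point, -67.1 kcal/mol from end to end of the path. The saddle point has O8-C6 at 2.64 Å (bond order 0.03) and C9-C3 at 2.09 Å (bond order 0.31). At the saddle point the two forming bonds have come 15% of their way on the mean; its class, 102 steps computed alike, has a median of 24%, with eight of ten from 15% to 27%: this step lies at the lower edge of that span, within a point of its end. Cut in two at their median reaction energy, -58.8 kcal/mol, these steps part so: the more downhill half has its saddle points at a median of 21%, the other half at 26%: in this class the bonds have come less far at the saddle points of the more downhill steps; this step is of the more downhill half. From class to class: of the 116 classes computed alike, the third whose median reaction energies are the most downhill (-107.7 kcal/mol to -31.9 kcal/mol) has its classes' saddle points at a median of 27%, the middle third 40%, the third at the uphill end (-6.0 kcal/mol to +37.8 kcal/mol) 51%; this step's class, at -58.8 kcal/mol, is of the first third; for related steps textbooks know this direction, the more downhill the earlier the saddle point, as the Hammond postulate. Of every 100 steps of this step's class 0 have the bond in O8-C6's place further along at the saddle point, 81 the one in C9-C3's place, and in 19 the two are level or no call can be made; in this step C9-C3 is the further along. On a next step of this step's class allow for 9 points to either side of the class's median: eight of ten or more of its steps lie within that; less far the more downhill that next step is.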